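On the left of `CC(=O)/[CH:5]=[N+:2](\C)[CH2-:4].C1CC1[CH:8]=[CH2:3]>>CC(=O)[C@H:5]1[N:2](C)[CH2:4][CH2:3][C@H:8]1C1CC1`, C5 carries one hydrogen and a carbonyl group bearing a methyl group, N2 carries a methyl group and the formal positive charge, and C4 is a methylene end with the formal negative charge. In the second molecule, C8 carries one hydrogen and the cyclopropyl group, and C3 is a bare methylene end. C8 and C3 are joined by a double bond, and C5 and N2 by another.

The step drawn here, read from left to right, is a 1,3-dipolar cycloaddition of an azomethine ylide to an alkene.

On the right stands a neutral molecule with a five-membered ring that holds one nitrogen. Two bonds form, C5-C8 and C4-C3, and C8-C3 and C5-N2 each drop to a single bond. Each new bond pairs like with like: C5-C8 joins the two carbons that bear substituents, and C4-C3 joins the two methylene ends. The carbonyl group and the cyclopropyl group end up on neighbouring ring atoms, C5 and C8, and the methyl group stays on N2.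

Three things stay open: the place of the transition state on the path, its height, and how far the forming bonds have come there. Where does the transition state lie? The transition state lies at 37% of the stretch of the path in which the bonds change. Its shape is endo with respect to the cyclopropyl group, and s-cis at the carbonyl group on C5.

Energies come next, and they need their convention. Unless something else is named, an energy here is an electronic energy at B3LYP-D3(BJ)/def2-SVP in the gas phase and a barrier is counted from the complex of the two partners. How high does the transition state stand? The climb comes out as a 7.7 kcal/mol barrier above the complex of the two partners, in electronic energy at B3LYP-D3(BJ)/def2-SVP in the gas phase. Beside it stands a 10.5 kcal/mol barrier above the complex of the two partners, in electronic energy at ωB97M-V/def2-TZVP//B3LYP-D3(BJ)/def2-SVP in the gas phase.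

Bond changes need a convention as well: bond orders are Wiberg bond orders in the IAO basis and charges are IAO charges. How far have the two forming bonds come at the transition state? At the transition state the two forming bonds stand, on average, at 30% of their change in bond order; under 40% counts as early and over 60% as late, so it is early; the per cent of the stretch measures something else, the place on the way. Along the path the bonds change in one stage.

What do C5-C8 and C4-C3 look like beyond the transition state? 52% into the stretch of the path in which the bonds change, the electronic energy at B3LYP-D3(BJ)/def2-SVP in the gas phase stands at 4.5 kcal/mol above the complex of the two partners; C5-C8 is 2.41 Å long (bond order 0.39), C4-C3 is 1.98 Å long (0.63).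

How long are C5-C8 and C4-C3 further along the stretch? 97% into that stretch the energy stands at -27.4 kcal/mol; C5-C8 is 1.82 Å long (bond order 0.82), C4-C3 is 1.57 Å long (0.97). At 97% of that stretch the path is not yet at its end: the energy there lies 11.0 kcal/mol above the minimum at the product end of the path. The whole step has a reaction energy that comes to -38.4 kcal/mol between the minima at the two ends of the path, in electronic energy at B3LYP-D3(BJ)/def2-SVP in the gas phase. For steps of this kind the more reliable ωB97M-V/def2-TZVP puts the reaction energy about 9 kcal/mol lower than B3LYP-D3(BJ)/def2-SVP does, which would make it about -47 kcal/mol for this step.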